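`Clc1cccc(-c2cccc[n:5]2)c1.[CH2:2]1[O:6][O:4]1`

Start with what surrounds the nitrogen N5 on the left-hand side. N5 is a ring atom of a pyridine and carries no substituent of its own. One of its two ring neighbours is a carbon with a single hydrogen. The other is a carbon bearing a phenyl ring, and that phenyl ring has a chlorine meta to the link between the two rings. The partner is a three-membered ring made of C2, O4 and O6, in which the two oxygens are bonded to each other and each is bonded to C2. C2 carries two hydrogens and no other group. The step as drawn is `Clc1cccc(-c2cccc[n:5]2)c1.[CH2:2]1[O:6][O:4]1>>Clc1cccc(-c2cccc[n+:5]2[O-:6])c1.[CH2:2]=[O:4]`. The step drawn here, read from left to right, is an oxidation of a pyridine at nitrogen to its N-oxide by a dioxirane.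

The right-hand side holds two molecules: the oxide of the pyridine, `[O-:6][n+:5]1ccccc1-c1cccc(Cl)c1`, and formaldehyde, `[CH2:2]=[O:4]`. The new bond on the product side is N5-O6. Gone are O6-O4 and O6-C2, the two bonds that held O6 in the three-membered ring. O6 passes from its two old partners to N5 and ends up bonded to that nitrogen alone. As drawn, N5 now has three bonds within its surroundings, two to ring carbons and one to O6, and it bears a formal positive charge. O6 bears a formal negative charge. On the other product, O4-C2 rises to a double bond, and C2 keeps its two hydrogens.

By reaction energy is meant the difference between the separate, relaxed molecules of the two sides; the two levels differ in how the energy is computed, not in the structures: the geometries are those of B3LYP-D3(BJ)/def2-SVP; all energies are electronic energies in the gas phase. For this step the calculation gives a reaction energy of -30.7 kcal/mol at B3LYP/def2-SVP and of -32.0 kcal/mol at B3LYP-D3(BJ)/def2-SVP: a shift of -1.3 kcal/mol. Among the 36 steps counted for this class, the shift has a median of -0.7 kcal/mol, eight of ten from -1.3 kcal/mol to -0.3 kcal/mol; this step is not among those counted; it lies at the lower end of that span. With a further step of this class in hand, the reaction energy at B3LYP-D3(BJ)/def2-SVP is estimated as the one at B3LYP/def2-SVP less 0.7 kcal/mol, usually to within 0.6 kcal/mol, as far as that span reaches from the median; such a margin covers the move from one level to the other and says nothing of the error left at the second; the margin, 0.6 kcal/mol, is more than half of the median's 0.7 kcal/mol: the rule tells which way the reaction energy shifts rather than by how much. On this step: -30.7 kcal/mol less 0.7 kcal/mol gives -31.4 kcal/mol, where B3LYP-D3(BJ)/def2-SVP gives -32.0 kcal/mol; the difference, 0.6 kcal/mol, is inside the margin; the rule aside, 1.3 kcal/mol separates the value at B3LYP/def2-SVP from the value at B3LYP-D3(BJ)/def2-SVP.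

How often such an estimate holds was counted on some computed cases of the class; for further cases it may hold less often.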